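Look at what sits on the reacting atoms. The step as drawn is `[CH2:3]=[N+:6]=[N-:4].FC(F)(F)[N:2]=[CH2:8]>>FC(F)(F)[N:2]1[N:4]=[N:6][CH2:3][CH2:8]1`. The imine `[CH2:8]=[N:2]C(F)(F)F` carries a trifluoromethyl group on its nitrogen, N2, and its carbon, C8, is a plain methylene end with two hydrogens. The diazo compound `[CH2:3]=[N+:6]=[N-:4]` has two hydrogens on C3, then N6 in the middle with the formal plus charge, and N4 at the end with the formal minus charge. So the trifluoromethyl group stands directly on an atom that takes a new bond, while C3 and C8 carry nothing but hydrogen.

As drawn, from left to right, this step is a 1,3-dipolar cycloaddition of a diazo compound to an imine.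

Two bonds form: C3-C8 joins the two carbons, and N4-N2 joins the two nitrogens. C3-N6 drops to a single bond, and C8-N2 drops to a single bond. The product ring holds N2, N4, N6, C3 and C8.

The saddle point and the minima on both sides were optimised at B3LYP-D3(BJ)/def2-SVP, and at the saddle point the reacting atoms form a ring of five atoms. Every other level below is a single point on those structures. Anyone reading a quoted barrier for this step has plain questions. How high is the barrier at the level that found the structures? What do the other levels give? What happens to the reaction energy, and how far does each barrier sit from the starting number?

Energies are given in electronic energy at B3LYP-D3(BJ)/def2-SVP in the gas phase, unless something else is named, and a barrier is counted from the separated molecules. The level that found the structures gives a 6.0 kcal/mol barrier in electronic energy above the separated molecules at B3LYP-D3(BJ)/def2-SVP in the gas phase. Changing the basis set alone gives a 4.2 kcal/mol barrier in electronic energy above the separated molecules at B3LYP-D3(BJ)/6-31G(d)//B3LYP-D3(BJ)/def2-SVP in the gas phase. A second functional on that basis set yields a 5.2 kcal/mol barrier in electronic energy above the separated molecules at M06-2X/6-31G(d)//B3LYP-D3(BJ)/def2-SVP in the gas phase. That second functional on a third basis set has an 8.4 kcal/mol barrier in electronic energy above the separated molecules at M06-2X/def2-TZVP//B3LYP-D3(BJ)/def2-SVP in the gas phase. A third functional on that third basis set comes out with a 9.8 kcal/mol barrier in electronic energy above the separated molecules at ωB97X-D/def2-TZVP//B3LYP-D3(BJ)/def2-SVP in the gas phase.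

Now the finished ring against the two starting molecules, in the same sequence. The calculation starts from a -27.0 kcal/mol reaction energy in electronic energy between the separate, relaxed molecules of the two sides at B3LYP-D3(BJ)/def2-SVP in the gas phase. The change of basis set gives a -29.4 kcal/mol reaction energy in electronic energy between the separate, relaxed molecules of the two sides at B3LYP-D3(BJ)/6-31G(d)//B3LYP-D3(BJ)/def2-SVP in the gas phase. The second functional then has a -33.6 kcal/mol reaction energy in electronic energy between the separate, relaxed molecules of the two sides at M06-2X/6-31G(d)//B3LYP-D3(BJ)/def2-SVP in the gas phase. On the third basis set it yields a -26.5 kcal/mol reaction energy in electronic energy between the separate, relaxed molecules of the two sides at M06-2X/def2-TZVP//B3LYP-D3(BJ)/def2-SVP in the gas phase. The third functional comes out with a -28.2 kcal/mol reaction energy in electronic energy between the separate, relaxed molecules of the two sides at ωB97X-D/def2-TZVP//B3LYP-D3(BJ)/def2-SVP in the gas phase.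

That leaves the barrier shifts, taken one level at a time against the starting number. Begin with the change of basis set.

In electronic energy in the gas phase, the change from B3LYP-D3(BJ)/def2-SVP to B3LYP-D3(BJ)/6-31G(d)//B3LYP-D3(BJ)/def2-SVP lowers the barrier, counted from the separated molecules, by 1.8 kcal/mol.

Next comes the second functional on that basis set.

In electronic energy in the gas phase, the change from B3LYP-D3(BJ)/def2-SVP to M06-2X/6-31G(d)//B3LYP-D3(BJ)/def2-SVP moves the barrier, counted from the separated molecules, by 0.8 kcal/mol, which counts as about the same.

Then the second functional on the third basis set.

In electronic energy in the gas phase, the change from B3LYP-D3(BJ)/def2-SVP to M06-2X/def2-TZVP//B3LYP-D3(BJ)/def2-SVP raises the barrier, counted from the separated molecules, by 2.4 kcal/mol.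

Last comes the third functional.

In electronic energy in the gas phase, the change from B3LYP-D3(BJ)/def2-SVP to ωB97X-D/def2-TZVP//B3LYP-D3(BJ)/def2-SVP raises the barrier, counted from the separated molecules, by 3.8 kcal/mol.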